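Which groups sit at the reacting atoms of `N#CC[C:7]#[N+:2][S-:6].COC[C:9](c1ncco1)=[O:3]>>COC[C@:9]1(c2ncco2)[C:7](CC#N)=[N:2][S:6][O:3]1`? In the nitrile sulfide `N#CC[C:7]#[N+:2][S-:6]`, C7 carries a cyanomethyl group: a methylene carbon that bears a cyano group. C7 is triply bonded to N2, which has a formal positive charge, and S6, bonded to N2 alone, has a formal negative charge. In the ketone `COC[C:9](=[O:3])c1ncco1`, C9 is the carbonyl carbon, doubly bonded to O3. It carries a methoxymethyl group and an oxazole ring, joined through the ring carbon that stands between the ring nitrogen and the ring oxygen.

The step drawn here, read from left to right, is a 1,3-dipolar cycloaddition of a nitrile sulfide to a carbonyl group. This way round is one of two ways in which these two partners could add; calculation alone does not settle which way such partners take in an experiment.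

What is new on the product side? The two partners are one molecule there, `COC[C@@:9]1(c2ncco2)[O:3][S:6][N:2]=[C:7]1CC#N`. Two bonds form, C7-C9 and S6-O3, and they close a five-membered ring of C9, C7, N2, S6 and O3.

What is gone from the left side? No bond breaks as drawn, and no atom leaves. C9-O3 drops to a single bond. C7-N2 is triple on the left and double on the right. N2 and S6 have no formal charges in the product.

What sits at the reacting atoms in the product? C9 has four single bonds to four different groups and is drawn with one configuration, a stereocentre that neither partner has. S6 is bonded to N2 and O3.

Each reaction energy is taken between the separate, relaxed molecules of the two sides; both levels are run on one set of geometries, from B3LYP-D3(BJ)/def2-SVP; electronic energies in the gas phase are used throughout. This step's reaction energy reads -23.2 kcal/mol at B3LYP-D3(BJ)/def2-SVP and -22.4 kcal/mol at B3LYP-D3(BJ)/def2-TZVP; the shift is +0.8 kcal/mol. In this class, with 63 steps counted, the shift has a median of +2.9 kcal/mol, eight of ten from +2.2 kcal/mol to +3.5 kcal/mol; not among those counted, this step lies under that span. As to a further step of the class, the estimate of the reaction energy at B3LYP-D3(BJ)/def2-TZVP is the value at B3LYP-D3(BJ)/def2-SVP plus 2.9 kcal/mol, usually to within 0.7 kcal/mol (how far that span reaches from its median); the margin is on the shift between the two levels alone, not on how accurate either level is. On this step: -23.2 kcal/mol plus 2.9 kcal/mol gives -20.3 kcal/mol; the value computed at B3LYP-D3(BJ)/def2-TZVP is -22.4 kcal/mol; the two values lie 2.1 kcal/mol apart, outside the margin.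

How often such an estimate holds was counted on some computed cases of the class; for further cases it may hold less often.

B3LYP-D3(BJ)/def2-TZVP puts this step's reaction energy too high: on the same geometries ωB97M-V/def2-TZVP gives -34.7 kcal/mol.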